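`c1c[n:4][c:1]([N:3]=[N+:7]=[N-:9])o1>>c1c[n:4]2[n:9][n:7][n:3][c:1]2o1`

`CC(C)(C)c1co[c:1]([N:3]=[N+:7]=[N-:9])[n:4]1>>CC(C)(C)c1co[c:1]2[n:3][n:7][n:9][n:4]12`

The pair shown is made of two reactions of a single class: from left to right as drawn, an azide-tetrazole ring closure each time.

In the hydrogen member and the tert-butyl member alike, an oxazole ring carries an azide on C1, the ring carbon between N4 and the ring oxygen. That describes the left-hand side of each reaction: N3 is bonded to C1, and the open chain runs on through N7 to N9, with a plus charge drawn on N7 and a minus charge on N9. The right-hand side of each reaction is a fused pair of five-membered rings. The new ring is a tetrazole made of C1, N3, N7, N9 and N4, and the drawing has no formal charges left on it. The right-hand side has one bond that the left-hand side lacks: N4-N9 forms, tying the end of the chain to the ring nitrogen. No bond breaks as drawn. N7-N9, drawn double on the left, is a bond of the new ring on the right. The one changed group stands on the ring carbon bonded to N4: the hydrogen member has a hydrogen there, and the tert-butyl member has a tert-butyl group. On both sides of the reaction, that group sits next to N4 and not on an atom whose bonds change.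

For both members the reaction energy is taken between the reactant and the product, each at its lowest located minimum, right-hand side less left-hand side; what is compared throughout is the electronic reaction energy at B3LYP-D3(BJ)/def2-SVP; two reaction energies within 1.0 kcal/mol of each other are too close to call; otherwise the more negative one is named as the lower; the same structures, those optimised in the gas phase, are used in both media.

The hydrogen member's reaction energy in the gas phase amounts to 15.4 kcal/mol, the tert-butyl member's to 12.7 kcal/mol: the tert-butyl member is lower in reaction energy by 2.7 kcal/mol.

In a conductor-like polarizable continuum model of toluene the reaction energy of the hydrogen member is 12.1 kcal/mol and that of the tert-butyl member 9.9 kcal/mol; the two differ by 2.2 kcal/mol, with the tert-butyl member the lower.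

The difference, the tert-butyl member's reaction energy less the hydrogen member's, is itself a reaction energy: that of a formal exchange, the tert-butyl member's reaction run forwards and the hydrogen member's run backwards.

The step from the gas phase to the conductor-like model of toluene changes the reaction energy of the hydrogen member by -3.3 kcal/mol and that of the tert-butyl member by -2.8 kcal/mol; with its sign, the difference is -2.7 kcal/mol before and -2.2 kcal/mol after the change, 0.5 kcal/mol apart.

Within the class (217 counted pairs from 176 reactions), one reaction energy shifts by 3.1 kcal/mol and a pair's difference by 0.2 kcal/mol (median sizes); in eight pairs out of ten the difference changes by 0.4 kcal/mol at most; of 57 pairs with a lower member in the gas phase, that member is still the lower in the conductor-like model of toluene in 47, the other one in none, and the call is too close in 10; that count includes this pair.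

In the case of one more pair from this class, estimate the difference in the conductor-like model of toluene by the one in the gas phase; eight times out of ten the two lie within 0.4 kcal/mol; of the 57 ranked pairs the ranking survives in 47; one reaction energy alone shifts by 3.1 kcal/mol in the median, at least double the 0.2 kcal/mol of a difference; the counts compare one setting with the other and give no verdict on the continuum model.

Held against that rule, this pair's difference changes by 0.5 kcal/mol, outside the rule's 0.4 kcal/mol; the ranking is the same both times: the tert-butyl member lies lower in the gas phase and in the conductor-like model of toluene.

How often such an estimate holds was counted on some computed cases of the class; for further cases it may hold less often.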